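The forecaster could see the drawn structures and the list of bonds that change, and it could see no number from any calculation. A synthetic chemist starts from the same place, with the drawing: `CC(C)[S@:3](=[O:8])[S:7][CH2:4]c1ccoc1>>CC(C)[S:3][OH:8].c1cc([CH:4]=[S:7])co1`

The step drawn here, read from left to right, is a syn elimination of a thiosulfinate over five centres, giving a thiocarbonyl compound and a sulfenic acid.

Reading the left side, S3 bears the isopropyl group and O8, and it is bonded to S7. S7 is bonded to C4, which carries the furan ring and H4. Reading across the arrow, H4 leaves C4 for O8: the H4-C4 bond breaks and the H4-O8 bond forms. S7-S3 breaks in the same step. C4-S7 rises to a double bond, and S3-O8 drops to a single bond. What comes out is `CC(C)[S:3][OH:8]` and `[S:7]=[CH:4]c1ccoc1`. At the transition state the reacting atoms O8, S3, S7, C4 and H4 form a ring of five atoms.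

The forecaster reasoned that a sulfur-sulfur single bond should be cheap to break. It thought the furan ring on C4 would help spread out the developing carbon-sulfur double bond. It also reasoned that this new double bond would carry a weak pi bond, and it judged the step probably endothermic. From that the forecaster inferred a figure for the barrier. The forecaster reasoned that an endothermic step would push the transition state toward the product side, and it concluded that the transition state would be late. It pictured the hydrogen already well over toward O8. It expected a fairly short H4-O8 bond and a clearly stretched S7-S3 bond, and it guessed a figure for each.

How high is the climb from the reactant? What follows is electronic energy at ωB97M-V/def2-TZVP on geometries from B3LYP-D3(BJ)/def2-SVP in the gas phase, with each barrier counted from the reactant at its lowest located minimum, wherever nothing else is named. The calculation gives a barrier that comes to 28.1 kcal/mol in electronic energy above the reactant at its lowest located minimum at ωB97M-V/def2-TZVP//B3LYP-D3(BJ)/def2-SVP in the gas phase. The blind forecast of 27.0 kcal/mol for the barrier in electronic energy above the reactant at its lowest located minimum at ωB97M-V/def2-TZVP//B3LYP-D3(BJ)/def2-SVP in the gas phase came out 1.1 kcal/mol too low, which counts as a hit. For the step as a whole, the same treatment has an 18.9 kcal/mol reaction energy in electronic energy between the separate, relaxed molecules of the two sides at ωB97M-V/def2-TZVP//B3LYP-D3(BJ)/def2-SVP in the gas phase.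

Now to the geometry, starting with the bond that has to go. The reactant end of the path has an S7-S3 distance of 2.25 Å at the reactant end of the path, and the optimised saddle point has an S7-S3 distance of 2.57 Å at the transition state. The forecast of 2.65 Å for S7-S3 came out 0.08 Å too long, which counts as a hit.

Next comes the hydrogen on its way across. Its old bond starts with an H4-C4 distance of 1.10 Å at the reactant end of the path and stands at an H4-C4 distance of 1.37 Å at the transition state. On the oxygen side the saddle point shows an H4-O8 distance of 1.24 Å. The forecast of 1.30 Å for H4-O8 came out 0.06 Å too long, which counts as a hit. The path ends with an H4-O8 distance of 0.98 Å at the product end of the path. The saddle point also has an angle H4-C4-S7-S3 of -4° at the transition state.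

Lengths are one ruler, and a chemist wants a second one. By bond order is meant the Wiberg bond order in the IAO basis, by charge the IAO charge, at B3LYP-D3(BJ)/def2-SVP. The two bonds on the moving hydrogen show an H4-O8 bond order of 0.45 at the transition state and an H4-C4 bond order of 0.43. The bond order of H4-C4 at the transition state, 0.43, and that of S7-S3, 0.43, are about the same. Beside them stand a C4-S7 bond order of 1.31 at the transition state and an S3-O8 bond order of 1.11.

The charges on the atoms around the ring are worth a look as well. The sulfur bearing the isopropyl group appears as S3 with a charge of 0.93 e at the reactant end of the path and S3 with a charge of 0.67 e at the transition state. Its oxygen appears as O8 with a charge of -0.80 e at the reactant end of the path and O8 with a charge of -0.65 e at the transition state. The moving hydrogen appears as H4 with a charge of 0.17 e at the reactant end of the path and H4 with a charge of 0.25 e at the transition state.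

How far has each bond come at the top of the climb? H4-O8 stands at 53% of its change in bond order, H4-C4 stands at 55% of its change in bond order, and S7-S3 stands at 45% of its change in bond order. H4-C4 and H4-O8 are about equally far along at the transition state, and along the path H4-C4 and H4-O8 change together. The three forming and breaking bonds have made 51% of their change in bond order on average at the transition state, with a synchronicity of 0.94 at the transition state. Along the path the bonds change in one stage. The blind forecast that the transition state would be late does not hold: the transition state is central.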